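What does the step `C[Si](C)(C)O[CH2:4][C:3][O:6]C>>C[Si](C)(C)O/[CH:4]=[CH:3]\[O:6]C` make and break, and which molecule stands on each side of it?

H4-C3 has to form and H4-C4 has to break. The step drawn here, read from left to right, is a 1,2-shift of hydrogen in a singlet carbene.

The reactant, `C[O:6][C:3][CH2:4]O[Si](C)(C)C`, is the carbene. Its divalent carbon is C3, bonded to C4 and to O6, and O6 carries a methyl group. C4 is a methylene carbon: it holds H4, one further hydrogen and an oxygen that carries a trimethylsilyl group.

The product, `C[O:6]/[CH:3]=[CH:4]\O[Si](C)(C)C`, is an alkene with an ether oxygen on each of its two double-bonded carbons. C4-C3 rises to a double bond. In this molecule C3 bears the former H4 and the methoxy oxygen O6, while C4 bears one hydrogen and the trimethylsilyloxy oxygen. As drawn, the methoxy group and the trimethylsilyloxy group stand on the same side of the double bond.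

Each reaction energy is taken between the reactant and the product, each at its lowest located minimum; the geometries come from B3LYP-D3(BJ)/def2-SVP and stay the same at both levels; the comparison is of electronic energies in the gas phase. At M06-2X/def2-TZVP this step's reaction energy is -49.6 kcal/mol; at ωB97M-V/def2-TZVP it is -47.0 kcal/mol; the shift is +2.6 kcal/mol. Within the class, over 117 counted steps, shifts run from +1.8 kcal/mol to +3.1 kcal/mol in eight cases of ten, with a median of +2.5 kcal/mol; this step is among those counted and lies inside that span. As to a further step of the class, its reaction energy at M06-2X/def2-TZVP plus 2.5 kcal/mol stands for the one at ωB97M-V/def2-TZVP, usually to within 0.7 kcal/mol (how far the span above reaches from its median); the margin tells how well the one level can stand in for the other in this class, not how accurate either is. Worked on this step, -49.6 kcal/mol plus 2.5 kcal/mol makes -47.1 kcal/mol; at ωB97M-V/def2-TZVP the calculation gives -47.0 kcal/mol; 0.1 kcal/mol apart, inside the margin.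

How often such an estimate holds was counted on some computed cases of the class; for further cases it may hold less often.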